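Let us begin at the reactant end of the path, with every bond still as drawn. The molecule is `C[N:7]([N:4]=O)[CH2:3][O:8]O`. Look at what N7 carries: a methyl group, the nitroso nitrogen N4, and the methylene carbon C3. That carbon in turn holds O8, the inner oxygen of a hydroperoxide group. The products are `C[N:7]=[CH2:3]` and `O=[N:4][O:8]O`.

Which bonds have to change? Read them off the two sides. N7-N4 breaks. C3-O8 breaks. O8-N4 forms, so the nitroso group ends up on the peroxide oxygen. C3-N7 rises to a double bond. The reacting atoms N4, N7, C3 and O8 make a ring of four atoms at the transition state.

That leaves you with open questions. Where on the path does the transition state lie? How do the changing bonds stand relative to one another there? And how high is the barrier?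

Two conventions before any number: charges are IAO charges and bond orders are Wiberg bond orders in the IAO basis; and the level is B3LYP-D3(BJ)/def2-SVP in the gas phase and the energies are given in electronic energy, unless something else is named; a barrier is counted from the minimum at the reactant end of the path.

Now walk along the path. Keep your eye on the nitrogen-nitrogen bond, on the carbon-oxygen bond, and on the gap between O8 and N4. In the calculation, at 25% of the stretch of the path in which the bonds change the electronic energy at B3LYP-D3(BJ)/def2-SVP in the gas phase is 39.6 kcal/mol above the minimum at the reactant end of the path, with O8-N4 at 2.17 Å (bond order 0.11), N7-N4 at 1.77 Å (0.73), C3-O8 at 1.51 Å (0.84).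

Where is the top? The computed path says that the transition state comes at 53% of the stretch of the path in which the bonds change. What do the three distances look like at that place? There, at 53% of the stretch of the path in which the bonds change the electronic energy at B3LYP-D3(BJ)/def2-SVP in the gas phase is 55.4 kcal/mol above the minimum at the reactant end of the path, with O8-N4 at 2.01 Å (bond order 0.42), N7-N4 at 2.03 Å (0.39), C3-O8 at 2.02 Å (0.30).

How does that position read in terms of bond progress? Judged by how far the bond changes have come, the transition state is late. Do the bonds change in separate episodes? Along the path the bonds change in one stage.

Now compare the bonds at the saddle point. Take the two breaking bonds: at the transition state, N7-N4 and C3-O8 are about equally far along. And the forming bond against the carbon-oxygen bond? Here at the transition state, O8-N4 is less advanced than C3-O8.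

You can also ask where each bond passes the midpoint of its own change. The nitroso group's old bond: N7-N4 reaches half of its change at 32% of the stretch of the path in which the bonds change. The carbon-oxygen bond: C3-O8 reaches half of its change at 44% of that stretch. The new bond to oxygen: O8-N4 reaches half of its change at 59% of that stretch.

How high is the climb, then? The path's own geometry level yields a barrier of 55.4 kcal/mol in electronic energy above the minimum at the reactant end of the path at B3LYP-D3(BJ)/def2-SVP in the gas phase. A second energy evaluation on the same geometries yields a barrier of 62.7 kcal/mol in electronic energy above the minimum at the reactant end of the path at ωB97M-V/def2-TZVP//B3LYP-D3(BJ)/def2-SVP in the gas phase.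

Finally, go to the product end of the stretch and look at the two fragments, the imine and the nitroso peroxide, and at the distances between them. In the computed structures, at 99% of the stretch of the path in which the bonds change the electronic energy at B3LYP-D3(BJ)/def2-SVP in the gas phase is 39.9 kcal/mol above the minimum at the reactant end of the path, with O8-N4 at 1.59 Å (bond order 0.81), N7-N4 at 2.48 Å (0.06), C3-O8 at 2.75 Å (0.00).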